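The bonds to be made and broken are read from the labelled reaction `C[C:1](/[CH:5]=[C:3](/C(F)F)[CH:9]=[CH2:7])=[C:2]=O>>C[C:1]1=[CH:5][C:3](C(F)F)=[CH:9][CH2:7][C:2]1=O`. As drawn, from left to right, this step is a six-electron ring closure of a dienylketene to a cyclohexa-2,4-dienone. One new sigma bond is needed, C2-C7, which joins the central ketene carbon C2 to the methylene end C7; no pair of bonded atoms comes apart. The left side is an open chain that runs from C2 through C1, C5, C3 and C9 to C7, with the ketene at one end and a vinyl group at the other. As drawn, the C5-C3 double bond carries C1 and C9 on the same side, with the difluoromethyl group opposite C1. The right side is a six-membered carbocycle built from the same six carbons, a ring ketone with its carbonyl group at C2 and a ring methylene at C7. Around the ring the double bonds shift: C2-C1 drops to a single bond, C5-C3 drops to a single bond, and C9-C7 drops to a single bond, while C1-C5 rises to a double bond and C3-C9 rises to a double bond. C1 bears a methyl group and C3 the difluoromethyl group; C5 and C9 each hold one hydrogen, and C7 holds two hydrogens and no substituent. The class is one in which one molecule becomes another; for both reaction energies the reactant side's energy is taken off the product side's: a difference between the reactant and the product, each at its lowest located minimum; a single level serves throughout, B3LYP-D3(BJ)/def2-SVP in the gas phase, for geometries and harmonic frequencies too; each species counts as an ideal gas at 1 atm, 298.15 K. For this step the calculation gives a reaction energy of -30.5 kcal/mol in electronic energy and of -28.3 kcal/mol in free energy: its correction is +2.2 kcal/mol. +1.6 kcal/mol is the entropy term by itself: with the count of molecules unchanged, translation carries over and rotation nearly so; beside the entropy term stands +0.6 kcal/mol of zero-point energy and thermal enthalpy. Whatever the class, over 14,077 computed steps in which one molecule becomes another, the largest with 26 non-hydrogen atoms, around a median of 0.0 kcal/mol, four in five of the corrections lie from -1.7 kcal/mol to +2.8 kcal/mol; where no class is known, nothing is added to the electronic reaction energy; keep a margin of 2.8 kcal/mol. Narrowed to this class (127 counted steps) the median correction is +3.4 kcal/mol and four in five fall between +2.6 kcal/mol and +4.3 kcal/mol; this step's own correction lies under that range. For a further step of the class: add 3.4 kcal/mol to its electronic reaction energy to obtain the one in free energy; margin 0.9 kcal/mol, as far as that range reaches from the median; the margins told here describe the correction's spread, not the reaction energy's accuracy. On this step the coarser rule adds nothing: -30.5 kcal/mol against -28.3 kcal/mol computed, 2.2 kcal/mol apart, inside the coarser rule's margin of 2.8 kcal/mol. The class's rule on this step: -30.5 kcal/mol plus 3.4 kcal/mol gives -27.1 kcal/mol, 1.2 kcal/mol from the computed -28.3 kcal/mol, outside the class's margin of 0.9 kcal/mol; of the two the class's rule lands nearer.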